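What does this step do to its atoms, and what barrier goes with it?

Let us begin with the groups that sit on the reacting atoms in the step as drawn: `C[CH:9]([NH:5][CH:6](N)N)[CH3:8]>>C/[CH:9]=[NH+:5]/[C-:6](N)N.[CH4:8]`. Steps of two public data sets, computed anew, with the same pattern of forming, breaking and order-changing bonds between the same elements make up its class.

The reactant, `C[CH:9]([CH3:8])[NH:5][CH:6](N)N`, is a single neutral molecule with three nitrogen atoms. The central one, N5, bears one hydrogen and links two carbons. On one side of N5 stands C9, which bears one hydrogen and two methyl groups. One of these methyl groups is the labelled C8; the other carries no label. On the other side of N5 stands C6, which bears two amino groups and the hydrogen H6. Every bond at C6 and at C9 is drawn as a single bond, and neither carbon bears a charge.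

Now take the bonds that change. Two bonds break: C6-H6 and C9-C8. One new bond forms, C8-H6, between the methyl carbon and the hydrogen taken from C6. The C9-N5 bond rises to a double bond. The two amino groups on C6 and the unlabelled methyl group on C9 are part of no bond that changes. At the saddle point the reacting atoms form a ring of five atoms: C6, H6, C8, C9 and N5.

Two products leave this step. One is methane, `[CH4:8]`, built from C8 and H6. The other is `C/[CH:9]=[NH+:5]/[C-:6](N)N`, in which N5 bears a formal positive charge and C6 a formal negative charge, and C6 now has no hydrogen.

Counted from the minimum at the reactant end of the path: electronic energies, gas phase, geometries from B3LYP-D3(BJ)/def2-SVP throughout. Between B3LYP/def2-SVP and B3LYP-D3(BJ)/def2-SVP this step's barrier moves by -0.4 kcal/mol: from 76.3 kcal/mol to 75.9 kcal/mol. In its class, 48 steps computed alike, the same change comes to -0.2 kcal/mol in the median and to between -0.7 kcal/mol and +0.2 kcal/mol in eight of ten: this step lies inside that span. A small median move, -0.2 kcal/mol: what counts on a next step of this class computed alike is the allowance, 0.5 kcal/mol around the barrier at B3LYP/def2-SVP with the median added: it held in eight of ten or more of these steps. For this step too the sum came within the allowance: 76.1 kcal/mol, 0.2 kcal/mol from its barrier at B3LYP-D3(BJ)/def2-SVP; with nothing added the two barriers lie 0.4 kcal/mol apart; this step is one of the 48 steps counted.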